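Start with what sits at the reacting atoms, straight off the drawing: `[CH:2]#[N+:6][NH-:7].C[C:5](c1ccoc1)=[O:8]>>C[C@:5]1(c2ccoc2)[NH:7][N:6]=[CH:2][O:8]1`. The step drawn here, read from left to right, is a 1,3-dipolar cycloaddition of a nitrile imine to a carbonyl group.

The first molecule, `[CH:2]#[N+:6][NH-:7]`, is a chain of three heavy atoms: C2, N6, N7. C2 carries one hydrogen and nothing else, and a triple bond joins it to N6. N6 has the formal plus charge and bears no hydrogen. N7 has the formal minus charge and carries one hydrogen. Each end of the chain therefore has a hydrogen as its sole substituent, with no carbon group at either end.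

The other molecule, `C[C:5](=[O:8])c1ccoc1`, is a ketone. Its carbonyl carbon C5 carries a methyl group and a furan ring and is double-bonded to O8. The furan is attached through a ring carbon that is not bonded to the ring oxygen. The furan ring is drawn the same on both sides of the arrow, and none of its atoms is among the reacting atoms.

Now the changes. Two bonds form: C2-O8 joins the carbon end of the chain to the carbonyl oxygen, and N7-C5 joins the nitrogen end to the carbonyl carbon. C2-N6 goes from a triple bond to a double bond, and O8-C5 drops to a single bond.

The product `C[C@:5]1(c2ccoc2)[NH:7][N:6]=[CH:2][O:8]1` has a new five-membered ring made of C5, N7, N6, C2 and O8, and the formal charges are gone. C5 now bears the methyl group, the furan ring, N7 and O8, and it is drawn as a stereocentre with one configuration. C2 and N7 each keep their hydrogen.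

Gas phase, electronic energies, barriers from the separated molecules; the geometries come from B3LYP-D3(BJ)/def2-SVP. The barrier of this step: 13.6 kcal/mol at B3LYP/def2-SVP; 7.5 kcal/mol at B3LYP-D3(BJ)/def2-SVP; the move, -6.1 kcal/mol. Over 35 steps of the class, computed alike, that change has a median of -6.5 kcal/mol; its middle eight tenths run from -8.2 kcal/mol to -4.3 kcal/mol: this step lies inside that span. In eight of ten or more of these steps the class's median, added to the barrier at B3LYP/def2-SVP, gave the barrier at B3LYP-D3(BJ)/def2-SVP to within 2.2 kcal/mol: on a next step of the class computed alike allow for that much. On this step itself 13.6 kcal/mol with the median added gives 7.1 kcal/mol, 0.4 kcal/mol from the 7.5 kcal/mol at B3LYP-D3(BJ)/def2-SVP: within that allowance; without the median added the miss is 6.1 kcal/mol; this step is itself among the 35 steps counted.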